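Let us start with what sits on the reacting atoms in `O=c1o[cH:2][cH:9][cH:6][cH:3]1.CS(=O)(=O)/[CH:5]=[CH:7]/C>>CS(=O)(=O)[C@H:5]1[C@@H:3]2C(=O)O[C@@H:2]([CH:9]=[CH:6]2)[C@@H:7]1C`. The pyrone is a six-membered ring with one oxygen in it and a carbonyl group. C2 carries the ring oxygen, and C3 stands next to the carbonyl carbon. Between these two lie C9 and C6. On the alkene, C5 carries the methylsulfonyl group and C7 carries the methyl group.

As drawn, from left to right, this step is a Diels-Alder reaction of a 2-pyrone with an alkene.

Two bonds form, C3-C5 and C2-C7. C5-C7 drops to a single bond, and C3-C6 and C9-C2 each drop to a single bond, while C6-C9 rises to a double bond.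

What is open for us? How high does the saddle point of this step stand, how far does that number differ from level to level, and how much energy does the step release? We locate the saddle point and the minima on both sides by optimisation at B3LYP-D3(BJ)/def2-SVP, and every other level is a single point on those structures. The level here is B3LYP-D3(BJ)/def2-SVP in the gas phase and the kind of energy electronic energy, save where another is named; a barrier is measured from the separated molecules.

The optimisation's own level places this step at an 11.5 kcal/mol barrier in electronic energy above the separated molecules at B3LYP-D3(BJ)/def2-SVP in the gas phase. Staying with the basis set of the optimisation, we get a 9.0 kcal/mol barrier in electronic energy above the separated molecules at PBE0-D3(BJ)/def2-SVP//B3LYP-D3(BJ)/def2-SVP in the gas phase. On that basis set again, the next level in our row brings a 15.8 kcal/mol barrier in electronic energy above the separated molecules at ωB97X-D/def2-SVP//B3LYP-D3(BJ)/def2-SVP in the gas phase. Keeping that functional and taking another basis set, we reach a 19.5 kcal/mol barrier in electronic energy above the separated molecules at ωB97X-D/6-311+G(d,p)//B3LYP-D3(BJ)/def2-SVP in the gas phase. A related functional on a third basis set brings an 18.8 kcal/mol barrier in electronic energy above the separated molecules at ωB97M-V/def2-TZVP//B3LYP-D3(BJ)/def2-SVP in the gas phase. The row closes with a 14.1 kcal/mol barrier in electronic energy above the separated molecules at M06-2X/6-31G(d)//B3LYP-D3(BJ)/def2-SVP in the gas phase.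

Now the product side. The optimisation's own level gives a reaction energy of -29.1 kcal/mol in electronic energy between the separate, relaxed molecules of the two sides at B3LYP-D3(BJ)/def2-SVP in the gas phase. The two levels on its basis set give a reaction energy of -38.6 kcal/mol in electronic energy between the separate, relaxed molecules of the two sides at PBE0-D3(BJ)/def2-SVP//B3LYP-D3(BJ)/def2-SVP in the gas phase and a reaction energy of -35.5 kcal/mol in electronic energy between the separate, relaxed molecules of the two sides at ωB97X-D/def2-SVP//B3LYP-D3(BJ)/def2-SVP in the gas phase. The next two in our row give a reaction energy of -30.7 kcal/mol in electronic energy between the separate, relaxed molecules of the two sides at ωB97X-D/6-311+G(d,p)//B3LYP-D3(BJ)/def2-SVP in the gas phase and a reaction energy of -30.8 kcal/mol in electronic energy between the separate, relaxed molecules of the two sides at ωB97M-V/def2-TZVP//B3LYP-D3(BJ)/def2-SVP in the gas phase. The row closes with a reaction energy of -33.3 kcal/mol in electronic energy between the separate, relaxed molecules of the two sides at M06-2X/6-31G(d)//B3LYP-D3(BJ)/def2-SVP in the gas phase.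

Back to the saddle point, where we set each level against the optimisation's own, in the same order along the board. We begin with the level that shares its basis set: from B3LYP-D3(BJ)/def2-SVP to PBE0-D3(BJ)/def2-SVP//B3LYP-D3(BJ)/def2-SVP the barrier, counted from the separated molecules, falls by 2.5 kcal/mol; both barriers are in electronic energy in the gas phase. Next in the row, from B3LYP-D3(BJ)/def2-SVP to ωB97X-D/def2-SVP//B3LYP-D3(BJ)/def2-SVP the barrier, counted from the separated molecules, rises by 4.3 kcal/mol; both barriers are in electronic energy in the gas phase. Moving to the other basis set for that functional, from B3LYP-D3(BJ)/def2-SVP to ωB97X-D/6-311+G(d,p)//B3LYP-D3(BJ)/def2-SVP the barrier, counted from the separated molecules, rises by 8.0 kcal/mol; both barriers are in electronic energy in the gas phase. Then, from B3LYP-D3(BJ)/def2-SVP to ωB97M-V/def2-TZVP//B3LYP-D3(BJ)/def2-SVP the barrier, counted from the separated molecules, rises by 7.3 kcal/mol; both barriers are in electronic energy in the gas phase. And at the end of the row, from B3LYP-D3(BJ)/def2-SVP to M06-2X/6-31G(d)//B3LYP-D3(BJ)/def2-SVP the barrier, counted from the separated molecules, rises by 2.6 kcal/mol; both barriers are in electronic energy in the gas phase.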